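`Cl[B:9](Cl)[CH2:2]/[CH:7]=[CH:3]/c1ccncc1`

Start with what sits around the boron. B9 carries two chlorine atoms and is attached to C2, a methylene end. C2 is joined to C7, C7 is double-bonded to C3, and C3 carries a pyridine ring, attached through the ring carbon opposite the nitrogen. The step as drawn is `Cl[B:9](Cl)[CH2:2]/[CH:7]=[CH:3]/c1ccncc1>>Cl[B:9](Cl)[C@@H:3](c1ccncc1)[CH:7]=[CH2:2]`. The step drawn here, read from left to right, is a 1,3-borotropic shift of an allylboron compound.

Reading the two sides against each other, B9-C3 forms and B9-C2 breaks. C2-C7 rises to a double bond, and C7-C3 drops to a single bond. The boron ends up on the carbon that bears the ring, and that carbon now has four different groups on it.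

How high is the climb for this move? When a chemist quotes the barrier, which number is meant, given that one saddle point can be quoted in several ways? From where is the count taken, and where does the step land?

For a start, unless something else is named, barriers are counted from the reactant at its lowest located minimum and given in electronic energy, in the gas phase, at ωB97M-V/def2-TZVP//B3LYP-D3(BJ)/def2-SVP. On that footing the calculation finds a barrier of 22.5 kcal/mol at ωB97M-V/def2-TZVP//B3LYP-D3(BJ)/def2-SVP in the gas phase, in electronic energy, above the reactant at its lowest located minimum. That bare electronic energy is the number to build from.

With zero-point energy included, the step has a barrier of 22.1 kcal/mol at ωB97M-V/def2-TZVP//B3LYP-D3(BJ)/def2-SVP in the gas phase, in electronic energy with zero-point energy, above the reactant at its lowest located minimum. Going from electronic energy to electronic energy with zero-point energy at B3LYP-D3(BJ)/def2-SVP in the gas phase moves the barrier, counted from the reactant at its lowest located minimum, by 0.4 kcal/mol: the two values count as about the same. Enthalpy comes next, with a barrier of 21.5 kcal/mol at ωB97M-V/def2-TZVP//B3LYP-D3(BJ)/def2-SVP in the gas phase, in enthalpy, above the reactant at its lowest located minimum. The harmonic free energy comes to a barrier of 24.7 kcal/mol at ωB97M-V/def2-TZVP//B3LYP-D3(BJ)/def2-SVP in the gas phase, in free energy (harmonic, 1 atm), above the reactant at its lowest located minimum. Going from electronic energy to free energy (harmonic, 1 atm) at B3LYP-D3(BJ)/def2-SVP in the gas phase raises the barrier, counted from the reactant at its lowest located minimum, by 2.2 kcal/mol. Treating the low modes differently gives a barrier of 23.4 kcal/mol at ωB97M-V/def2-TZVP//B3LYP-D3(BJ)/def2-SVP in the gas phase, in free energy (low modes after Grimme, 1 atm), above the reactant at its lowest located minimum.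

The last choice is the standard state. The standard state of a free energy for a dissolved species is the reference concentration at which that species is counted. On the molar standard state, the harmonic treatment gives a barrier of 24.7 kcal/mol at ωB97M-V/def2-TZVP//B3LYP-D3(BJ)/def2-SVP in the gas phase, in free energy (harmonic, 1 M), above the reactant at its lowest located minimum. With the Grimme treatment, that same standard state gives a barrier of 23.4 kcal/mol at ωB97M-V/def2-TZVP//B3LYP-D3(BJ)/def2-SVP in the gas phase, in free energy (low modes after Grimme, 1 M), above the reactant at its lowest located minimum.

Now the zero of the count. This step involves one molecule alone, and the path has its own minimum at the reactant end. Counted from there, the step has a barrier of 22.5 kcal/mol at ωB97M-V/def2-TZVP//B3LYP-D3(BJ)/def2-SVP in the gas phase, in electronic energy, above the minimum at the reactant end of the path.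

Where does the step lead? The geometry level alone has a reaction energy of 6.4 kcal/mol at B3LYP-D3(BJ)/def2-SVP in the gas phase, in electronic energy, between the minima at the two ends of the path. The path ends with a reaction energy of 4.9 kcal/mol at ωB97M-V/def2-TZVP//B3LYP-D3(BJ)/def2-SVP in the gas phase, in electronic energy, between the minima at the two ends of the path.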